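`C[S@@:6]([S:9][CH3:7])=[O:8]`

The ring to look at is the one the reacting atoms form at the saddle point, five atoms: H7, C7, S9, S6, O8. The step as drawn: `C[S@@:6]([S:9][CH3:7])=[O:8]>>[CH2:7]=[S:9].C[S:6][OH:8]`. The step drawn here, read from left to right, is a syn elimination of a thiosulfinate over five centres, giving a thiocarbonyl compound and a sulfenic acid. In the reactant `[CH3:7][S:9][S@:6](C)=[O:8]`, S6 carries a methyl group, O8 and S9, and it is a stereocentre as drawn. S9 links S6 to a second methyl group, C7, and H7 is one of the three hydrogens on C7. H7-C7 breaks, H7-O8 forms and S9-S6 breaks. C7-S9 rises to a double bond and S6-O8 drops to a single bond. That leaves `[CH2:7]=[S:9]`, with two hydrogens on C7, and `C[S:6][OH:8]`, a new hydroxyl group made of O8 and H7 on S6. One level throughout, B3LYP-D3(BJ)/def2-SVP, gas phase, geometries and harmonic frequencies included; in this class one molecule passes through the saddle point; each barrier is taken from the reactant at its lowest located minimum. Zero-point energy is what a molecule's vibrations keep at absolute zero; a barrier takes in its change from starting point to saddle point. This step's barrier: 17.1 kcal/mol in electronic energy, 13.8 kcal/mol with zero-point energy; the correction is -3.3 kcal/mol. 32 of this class's steps give a median correction of -3.6 kcal/mol; their middle four fifths span -3.7 kcal/mol to -3.3 kcal/mol; the step told here lies at the upper end of that range. For a further step of the class: its electronic barrier less 3.6 kcal/mol, margin 0.3 kcal/mol: enough in at least four of five counted steps. 17.1 kcal/mol less 3.6 kcal/mol leaves 13.5 kcal/mol; computed: 13.8 kcal/mol; the gap, 0.3 kcal/mol, lies inside the margin. The def2-SVP basis is too small for the bonds of oxidised sulfur. This step's electronic barrier is better taken from ωB97M-V/def2-TZVP, which on the same geometries gives 28.3 kcal/mol.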